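`C[C:8]1(C)[CH:7]=[CH:1][C:3](c2ncco2)=[CH:4][S:6]1`

Two methyl groups sit on C8, the saturated ring carbon bonded to S6, and C4, the other ring neighbour of S6, carries one hydrogen and is joined to C3, which bears an oxazole ring attached through the carbon between its nitrogen and oxygen: `C[C:8]1(C)[CH:7]=[CH:1][C:3](c2ncco2)=[CH:4][S:6]1>>C[C:8](C)=[CH:7]/[CH:1]=[C:3](/c1ncco1)[CH:4]=[S:6]`. As drawn, from left to right, this step is a six-electron ring opening of a 2H-thiopyran, in which the bond from sulfur to the saturated ring carbon breaks, to an open-chain thiocarbonyl compound with a cis middle double bond. The reactant has a six-membered ring of S6, C4, C3, C1, C7 and C8, with its two double bonds at C3-C4 and C7-C1, linked through C1-C3. S6-C8 breaks, which leaves S6 bonded to C4 alone and opens the ring. S6-C4 rises to a double bond, C8-C7 rises to a double bond and C1-C3 rises to a double bond, while C7-C1 drops to a single bond and C3-C4 drops to a single bond. The new chain ends at one side in a thiocarbonyl group, with sulfur as its terminal atom, and at the other in C8 with its two methyl groups, and the oxazole ring now stands on the middle double bond at C3. On geometries from B3LYP-D3(BJ)/def2-SVP throughout: electronic energies in the gas phase, with barriers from the reactant at its lowest located minimum. At B3LYP-D3(BJ)/def2-SVP this step's barrier is 23.8 kcal/mol, at B3LYP-D3(BJ)/def2-TZVP 24.2 kcal/mol: a move by +0.4 kcal/mol. In its class the 290 steps computed alike have a median move of +0.3 kcal/mol; eight of ten moves range from +0.1 kcal/mol to +0.7 kcal/mol: this step lies inside that span. The class's median move is small, +0.3 kcal/mol, so it is the allowance that counts; for a next step of this class computed alike, add the class's median to its barrier at B3LYP-D3(BJ)/def2-SVP and allow 0.4 kcal/mol either way for the barrier at B3LYP-D3(BJ)/def2-TZVP: it held in eight of ten or more of these steps. Left as they are, this step's two barriers are 0.4 kcal/mol apart; adding the median gives 24.1 kcal/mol and leaves 0.1 kcal/mol: within the allowance. The 290 steps counted include this step. On the same geometries the more reliable ωB97M-V/def2-TZVP gives this step a barrier of 31.6 kcal/mol.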